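`CCC[C:8](=[CH2:3])[N-:5][N+:4]#[C:7]c1ccccc1`

Which bonds have to be made and broken between C3, C7, C8, N4 and N5? You can read them off the reaction as drawn: `CCC[C:8](=[CH2:3])[N-:5][N+:4]#[C:7]c1ccccc1>>CCC[C:8]1=[N:5][N:4]=[C:7](c2ccccc2)[CH2:3]1`. The step drawn here, read from left to right, is a 1,5-electrocyclisation of an N-vinyl nitrile imine.

What is the reactant? Walk along its open chain from one end. C3 is a methylene end, with two hydrogens, and a double bond joins it to C8. C8 carries a propyl group and is bonded to N5. N5 bears a formal negative charge and is bonded to N4, which bears a formal positive charge. A triple bond ties N4 to C7, and C7 carries a phenyl group. The two ends of the chain are therefore C3 and C7, and as drawn they have no bond between them.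

Which bond is new? C7-C3 forms, and that joins the two ends of the chain. What happens to the bonds along the way? C8-C3 drops to a single bond. N5-C8 rises to a double bond. The triple bond C7-N4 becomes a double bond. Does any bond break outright? None does: every atom of the reactant is still attached in the product, and no hydrogen moves.

So what do you have at the end? The product, `CCC[C:8]1=[N:5][N:4]=[C:7](c2ccccc2)[CH2:3]1`, is a neutral five-membered ring, and the formal charges on N4 and N5 are gone. C3 is now a ring methylene between C7 and C8, with the phenyl group on C7 and the propyl group on C8.

Both barriers are electronic energies in the gas phase, counted from the reactant at its lowest located minimum, on geometries from B3LYP-D3(BJ)/def2-SVP. At B3LYP/def2-SVP this step's barrier is 19.1 kcal/mol, at B3LYP-D3(BJ)/def2-SVP 17.0 kcal/mol: a move by -2.1 kcal/mol. Among the 100 steps of its class computed alike the median move is -1.5 kcal/mol; between -2.0 kcal/mol and -0.7 kcal/mol lie eight of ten: this step lies under the lower end of that span. Add the class's median to a barrier at B3LYP/def2-SVP: in eight of ten or more of these steps the sum lay within 0.8 kcal/mol of the barrier at B3LYP-D3(BJ)/def2-SVP; on a next step of the class allow for as much. On this step itself 19.1 kcal/mol with the median added gives 17.6 kcal/mol, 0.6 kcal/mol from the 17.0 kcal/mol at B3LYP-D3(BJ)/def2-SVP: within that allowance; the allowance is the longer of the span's two sides, so a step beyond the span's nearer end can still lie within the allowance; without the median added the miss is 2.1 kcal/mol; this step is itself among the 100 steps counted.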